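In `CS(=O)(=O)/[CH:1]=[CH:3]/[CH:8]=[CH2:5]` a methylsulfonyl group sits on C1, one end of a four-carbon chain that runs C1, C3, C8, C5 and carries drawn double bonds at C3-C1 and C5-C8; the other end, C5, is an unsubstituted methylene carbon. In `O=[N+]([O-])[CH:7]=[CH2:2]` a nitro group sits on C7, and its neighbour C2 is again a plain methylene carbon. The product `CS(=O)(=O)[C@@H:1]1[CH:3]=[CH:8][CH2:5][CH2:2][C@H:7]1[N+](=O)[O-]` joins the two molecules into a six-membered carbocycle. Two bonds form: C5-C2 is a new bond between the two methylene ends, and C1-C7 is a new bond between the two carbons that bear the substituents, so the sulfonyl and nitro groups end up on adjacent ring carbons. Within the chain, C5-C8 drops to a single bond, C3-C1 drops to a single bond, and C8-C3 rises to a double bond; in the nitroalkene, C2-C7 drops to a single bond. At the saddle point the reacting atoms form a ring of six atoms, and the arrangement located is the exo one.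

The saddle point and the minima on both sides were optimised at B3LYP-D3(BJ)/def2-SVP in the gas phase, and each further level enters as a single point on those structures. How high is the barrier, and by how much does the number depend on the level named with it? A convention is needed before any energy is quoted: unless something else is named, an energy here is an electronic energy at B3LYP-D3(BJ)/def2-SVP in the gas phase, and a barrier is counted from the separated molecules.

The shifts come before the barriers. The dispersion term is taken by itself: at B3LYP-D3(BJ)/def2-SVP, in electronic energy, the D3(BJ) dispersion term lowers the barrier, counted from the separated molecules, by 11.3 kcal/mol. With the basis set exchanged, in electronic energy in the gas phase, the change from B3LYP-D3(BJ)/def2-SVP to B3LYP-D3(BJ)/def2-TZVP//B3LYP-D3(BJ)/def2-SVP raises the barrier, counted from the separated molecules, by 6.4 kcal/mol. For the third of the other levels, in electronic energy in the gas phase, the change from B3LYP-D3(BJ)/def2-SVP to M06-2X/6-311+G(d,p)//B3LYP-D3(BJ)/def2-SVP raises the barrier, counted from the separated molecules, by 6.0 kcal/mol. For the fourth, in electronic energy in the gas phase, the change from B3LYP-D3(BJ)/def2-SVP to PBE0-D3(BJ)/def2-SVP//B3LYP-D3(BJ)/def2-SVP lowers the barrier, counted from the separated molecules, by 1.1 kcal/mol.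

Now the barriers themselves, beginning with the level of the geometries, where the calculation finds a barrier of 6.5 kcal/mol in electronic energy above the separated molecules at B3LYP-D3(BJ)/def2-SVP in the gas phase. With the dispersion term left out, the same structures give a barrier of 17.9 kcal/mol in electronic energy above the separated molecules at B3LYP/def2-SVP//B3LYP-D3(BJ)/def2-SVP in the gas phase. The single points that come next yield a barrier of 13.0 kcal/mol in electronic energy above the separated molecules at B3LYP-D3(BJ)/def2-TZVP//B3LYP-D3(BJ)/def2-SVP in the gas phase. The computed value that comes after it is a barrier of 12.5 kcal/mol in electronic energy above the separated molecules at M06-2X/6-311+G(d,p)//B3LYP-D3(BJ)/def2-SVP in the gas phase. The series closes with a barrier of 5.5 kcal/mol in electronic energy above the separated molecules at PBE0-D3(BJ)/def2-SVP//B3LYP-D3(BJ)/def2-SVP in the gas phase.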